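Look at the two molecules below: which of the two new bonds between them has come further by the time the system crosses its saddle point? Here is the reaction as drawn: `C[CH:5]=[N+:6]=[N-:3].C/[CH:4]=[N:1]/c1ccc(F)cc1>>C[C@H:5]1[N:6]=[N:3][N:1](c2ccc(F)cc2)[C@@H:4]1C`. As drawn, from left to right, this step is a 1,3-dipolar cycloaddition of a diazo compound to an imine. Partner A is `C[CH:5]=[N+:6]=[N-:3]`, which bears N3, C5 and N6, and partner B is `C/[CH:4]=[N:1]/c1ccc(F)cc1`, which bears N1 and C4.

Start with the labels. In partner A, C5 carries a methyl group and a hydrogen and is double-bonded to N6, and N6 is joined to the terminal N3. In partner B, C4 carries a methyl group and a hydrogen and is double-bonded to N1, which bears the fluorophenyl ring. Now turn to the product, a five-membered ring with three nitrogens in a row. What has to form? Two bonds: C5-C4 forms, and N3-N1 forms. One new bond joins carbon to carbon, the other nitrogen to nitrogen. And the old double bonds? C5-N6 drops to a single bond, and C4-N1 drops to a single bond. That leaves you two open questions. Do the new bonds move in step, or does one run ahead? And which partner gives up electrons on the way?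

Go to the saddle point. The optimised structure has C5-C4 at 2.03 Å and N3-N1 at 2.34 Å at the transition state, set against a C5-C4 distance of 1.55 Å at the product end of the path and an N3-N1 distance of 1.36 Å. Before you read any bonding from this, note that the charges are IAO charges and the bond orders are of Wiberg's kind, in the IAO basis, at B3LYP-D3(BJ)/def2-SVP. How far has each new bond come? C5-C4 stands at 48% of its change in bond order at the transition state, and N3-N1 stands at 21% of its change in bond order. The bond order of C5-C4 at the transition state, 0.47, is larger than that of N3-N1, 0.24. Along the path N3-N1 lags behind C5-C4. What of the old multiple bonds? The same structure carries a bond order of 1.17 for C5-N6 at the transition state, a bond order of 1.46 for C4-N1 and a bond order of 2.37 for N6-N3. And where does this point lie between the two ends? The saddle point is early, and along the path the bonds change in one stage.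

Now the electrons. Take the atoms that meet. On C5 the calculation has -0.25 e on C5 at the reactant end of the path and then -0.11 e on C5 at the transition state. N3 carries -0.16 e on N3 at the reactant end of the path and then -0.03 e on N3 at the transition state. Over on partner B, N1 carries -0.26 e on N1 at the reactant end of the path and then -0.34 e on N1 at the transition state.

Only now do you ask about energy. Unless something else is named, an energy here is an electronic energy at ωB97M-V/def2-TZVP on geometries from B3LYP-D3(BJ)/def2-SVP in the gas phase, and a barrier is counted from the complex of the two partners. How high is the climb? The calculation gives a barrier of 20.2 kcal/mol in electronic energy above the complex of the two partners at ωB97M-V/def2-TZVP//B3LYP-D3(BJ)/def2-SVP in the gas phase. What does it cost to bend each partner into shape? The electronic distortion energy of partner A at B3LYP-D3(BJ)/def2-SVP in the gas phase, 19.8 kcal/mol, is larger than that of partner B, 11.4 kcal/mol. And where does the step end, once the ring is closed? The path finishes with a -25.5 kcal/mol reaction energy in electronic energy between the minima at the two ends of the path at ωB97M-V/def2-TZVP//B3LYP-D3(BJ)/def2-SVP in the gas phase.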